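How do I read this reaction from its structures, and how high is its barrier?

Start with the reaction as drawn, with labels on the reacting atoms: `C[Si](C)(C)/[CH:4]=[CH:9]/[CH2:2][B:3](F)F>>C[Si](C)(C)[C@H:4]([CH:9]=[CH2:2])[B:3](F)F`. The step drawn here, read from left to right, is a 1,3-borotropic shift of an allylboron compound.

Take the reacting atoms of the reactant in turn. C4 is a vinylic carbon: it bears one hydrogen and a trimethylsilyl group, joined through silicon, and it is doubly bonded to C9. C9 bears one hydrogen and has C2 as its other carbon neighbour. C2 is a methylene carbon with two hydrogens, and its remaining bond goes to boron. B3 bears two fluorine atoms, which makes the boron group a difluoroboryl group, and the boron has three neighbours: C2 and the two fluorines. The chain of reacting atoms runs B3, C2, C9, C4, with the difluoroboryl group at one end and the trimethylsilyl group at the other. The double bond is drawn trans: the silicon on C4 and C2 on C9 stand on opposite sides of it. No atom carries a formal charge. One molecule stands on each side of the arrow, with the same atoms in it, so reactant and product are isomers.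

Four bonds change in this one step. B3-C4 forms and B3-C2 breaks. C9-C4 drops to a single bond, and C2-C9 rises to a double bond. The silicon stays on C4, the two fluorines stay on B3, and each hydrogen stays on its carbon.

The product has a terminal double bond between C9 and C2, now a methylene end. C4 now bears four different groups: hydrogen, the trimethylsilyl group, the difluoroboryl group and the vinyl group made up of C9 and C2. It is drawn as a stereocentre with one configuration.

Counted from the reactant at its lowest located minimum; in this class one molecule passes through the saddle point; all at B3LYP-D3(BJ)/def2-SVP, geometries and harmonic frequencies too, as an ideal gas at 298.15 K and 1 atm. The Gibbs free energy of activation is the electronic barrier plus the changes in zero-point energy and thermal enthalpy, plus the entropy term, which is minus the temperature times the change in entropy. In electronic energy 29.1 kcal/mol, in free energy 31.5 kcal/mol: this reaction's correction comes to +2.4 kcal/mol. One molecule keeps its translation and nearly all its rotation: the entropy term alone comes to +3.6 kcal/mol. 131 reactions of the class are counted: their median correction is +2.8 kcal/mol, and four of five run from +1.4 kcal/mol to +4.1 kcal/mol; here it lies inside that range. What to try on a further reaction of the class: add 2.8 kcal/mol, allow a margin of 1.4 kcal/mol; at least four cases in five stayed inside that. 29.1 kcal/mol plus 2.8 kcal/mol makes 31.9 kcal/mol; computed: 31.5 kcal/mol; the gap, 0.4 kcal/mol, lies inside the margin.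

How often such an estimate holds was counted on some computed cases of the class; for further cases it may hold less often.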